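`O=[S@:9]1[CH2:7][CH:6]=[CH:1][C@H:4](c2cccc(F)c2)[O:5]1`

A meta-fluorophenyl group and one hydrogen sit on C4, next to the ring oxygen O5, and a further oxygen is doubly bonded to S9 in the reaction as drawn: `O=[S@:9]1[CH2:7][CH:6]=[CH:1][C@H:4](c2cccc(F)c2)[O:5]1>>O=[S:9]=[O:5].Fc1cccc(/[CH:4]=[CH:1]/[CH:6]=[CH2:7])c1`. The step drawn here, read from left to right, is a retro-hetero-Diels-Alder loss of sulfur dioxide from a sultine to a diene. The left side is a single molecule, `O=[S@:9]1[CH2:7][CH:6]=[CH:1][C@H:4](c2cccc(F)c2)[O:5]1`, with a six-membered ring made up of S9, C7, C6, C1, C4 and O5. In this ring S9 is bonded to the methylene carbon C7 and to O5, while C6 and C1 each bear one hydrogen and share the only carbon-carbon double bond of the ring. S9 and C4 are stereocentres as drawn. The right side holds two molecules. One is sulfur dioxide, `O=[S:9]=[O:5]`, in which S9 carries two doubly bonded oxygens, one of them O5. The other is the open-chain diene `Fc1cccc(/[CH:4]=[CH:1]/[CH:6]=[CH2:7])c1`, a chain of four carbons in the sequence C4, C1, C6, C7, with the aryl group on C4 and a terminal methylene at C7. The aryl group and C6 stand trans across C1-C4. C7-S9 breaks and C4-O5 breaks, and both ring bonds are gone on the product side. C1-C4 rises to a double bond, C7-C6 rises to a double bond, and O5-S9 rises to a double bond. C6-C1 drops to a single bond. All energies are electronic energies in the gas phase; a reaction energy is the difference between the separate, relaxed molecules of the two sides; both levels are run on one set of geometries, from B3LYP-D3(BJ)/def2-SVP. At B3LYP-D3(BJ)/def2-SVP this step's reaction energy is 9.4 kcal/mol; at B3LYP-D3(BJ)/def2-TZVP it is -0.7 kcal/mol; the shift is -10.1 kcal/mol; so the reaction energy changes sign with the level. Within the class, over 326 counted steps, the median shift is -10.8 kcal/mol, with eight of ten between -11.6 kcal/mol and -10.1 kcal/mol; this step, one of those counted, lies at the upper end of that span. On a further step of the class, the class's rule gives its reaction energy at B3LYP-D3(BJ)/def2-TZVP as the one at B3LYP-D3(BJ)/def2-SVP less 10.8 kcal/mol, give or take 0.8 kcal/mol (how far the span above reaches from its median); the margin is on the shift between the two levels alone, not on how accurate either level is. For this step the rule yields 9.4 kcal/mol less 10.8 kcal/mol, that is -1.4 kcal/mol; the calculation at B3LYP-D3(BJ)/def2-TZVP has -0.7 kcal/mol, 0.7 kcal/mol away, inside the margin. On the same geometries ωB97M-V/def2-TZVP gives this step a reaction energy of +6.1 kcal/mol. Whether the step is uphill or downhill therefore depends on the level.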